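Note for later, one step to reason through: `[C@H]1(C(N)=O)[N:6]([C@H](CSC1)c1ccc(cc1)OCc1cc(F)ccc1)CCC[CH2:3][Br:7]>>Fc1cc(COc2ccc(cc2)[C@H]2CSC[C@@H](C(N)=O)[N+:6]23CCC[CH2:3]3)ccc1.[Br-:7]`.

First thing on seeing the structures: the forecaster pictured N6 using its lone pair to attack C3 from behind and expelling bromide. The step is a displacement of bromide by an amine of the same chain, which closes a ring.

Reading the drawing myself: the reactant has a six-membered ring holding one sulfur and one nitrogen. That nitrogen is N6, and the four-carbon chain on it ends at C3, which bears Br7. N6-C3 forms and C3-Br7 breaks. In the product N6 carries a formal positive charge and belongs to two rings, and bromide stands apart as an anion. The new ring is five-membered.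

Back to the forecaster's reasoning. The forecaster reasoned that charge separation would be the central feature of the step. The forecaster argued that nothing in the gas phase would stabilise the developing charges. It reasoned that the transition state would be late. The four-carbon tether should give a favourable closure, but the attack angle would have to bend at some cost. The forecaster argued that a fourth bond on N6 would push the neighbouring carboxamide and aryl groups together and raise the barrier. On the other side, the forecaster thought the amide hydrogens might stabilise the departing bromide electrostatically if the chain folded suitably. It also reasoned that the large polarisable molecule would help to spread the positive charge. The reactant might enjoy favourable folding of its own, so the forecaster expected no dramatic drop. The forecaster concluded that these effects would balance into one figure for the barrier. It expected C3-Br7 to be stretched at the transition state. The forecaster expected N6-C3 to be longer than a finished ammonium bond but advanced.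

Now the energies: counting starts at the starting minimum, in gas-phase electronic energy. Behind both energies and geometries stands OrbMol v2, which is a neural network potential.

For this ring closure the calculation arrives at a barrier that comes to 27.0 kcal/mol. The blind guess of 25.0 kcal/mol for the barrier came out 2.0 kcal/mol too low. Overall the step has a reaction energy that comes to -4.2 kcal/mol from start to end of the path, with the products together as an ion pair. A single initial conformer lies behind the barrier.

Next, the two changing bonds. The bond orders are Wiberg's, from GFN2-xTB. The saddle point carries a bond order of 0.35 for N6-C3 at the saddle point and a bond order of 0.53 for C3-Br7.

Lengths now, taking the breaking bond. The reactant has C3-Br7 measuring 1.95 Å in the path's first minimum, and the computed saddle point shows a C3-Br7 distance of 2.50 Å in the transition state. The guess of 2.55 Å for C3-Br7 came out 0.05 Å too long.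

The forming bond comes in the same way. The product has N6-C3 measuring 1.53 Å in the path's last minimum, and the saddle point has N6-C3 at 2.01 Å at the saddle point. The guess of 2.05 Å for N6-C3 was 0.04 Å too long. The potential was fitted to ωB97M-V with def2-TZVPD.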